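What would a forecaster think at the sight of `c1c(-c2cc(N[c:5]3[cH:6][cH:2]ccc3)c[nH]c2=O)c(ccc1)C(=O)OCC.[CH3:4]>>c1(c(cccc1)-c1c([nH]cc(c1)N[C:5]1[C@@H:6]([CH3:4])[CH:2]=CC=C1)=O)C(=O)OCC`? The forecaster reasoned that one ring would give up its aromatic character, and that the new carbon-carbon bond would more than repay that loss. In kind, the step is an attack of a small carbon radical on a ring carbon of a six-membered aromatic ring. In the drawn product C6 bears C4 and a hydrogen, and C5, the ring carbon on the nitrogen, is the radical centre.

Two things have to be known: how high the barrier stands, and how long C6-C4 is at the transition state. The forecaster pictured the methyl radical as a fairly unselective, nearly neutral species. It reasoned that addition to plain benzene would be the yardstick. The amino nitrogen on C5 should stabilize the spin collecting there and raise the ring's highest occupied level, which should lower the barrier somewhat. The forecaster thought the pyridone ring would draw some of the lone pair away and temper that benefit. The ortho position should add only minimal cost because methyl is small. Weak dispersion attraction between the radical and the large substrate should also pull the saddle point down. The forecaster concluded that the barrier would lie below that of plain benzene.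

The forecaster judged the step clearly exothermic, so the transition state should be early. It reasoned that the forming bond should remain long there, close to what such methyl additions usually show. The mild activation from nitrogen should make that transition state marginally earlier.

What has to be fixed is the frame of the numbers: counting starts at the separated molecules, with gas-phase electronic energy. Geometries and energies were obtained with a neural network potential, OrbMol v2.

How high, then, is the climb? The calculation arrives at a barrier that comes to 7.8 kcal/mol. The blind forecast of 7.5 kcal/mol for the barrier proved 0.3 kcal/mol too low. And the balance of the whole step? This step has a reaction energy that comes to -18.6 kcal/mol between the separated, relaxed molecules of the two sides. The barrier rests on one initial conformer.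

What becomes of the two ring bonds at C6? The bond to the nitrogen-bearing carbon appears as C5-C6 at 1.40 Å at the reactant end of the path, C5-C6 at 1.42 Å at the saddle point and C5-C6 at 1.50 Å at the product end. The other ring bond appears as C6-C2 at 1.38 Å at the path's reactant end, C6-C2 at 1.41 Å at the saddle point and C6-C2 at 1.50 Å at the path's product end.

What remains is the new bond itself. The optimised structures have a C6-C4 distance of 1.55 Å at the path's product end and C6-C4 at 2.20 Å at the saddle. The forecast of 2.30 Å for C6-C4 proved 0.10 Å too long. The potential imitates ωB97M-V/def2-TZVPD. To match DFT on like steps, the energy of the separated reactants was raised by four tenths of a kcal/mol.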